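A: Start from the drawings. The methyl member is `[H]/[N:8]=[C:5](\C)[NH:9][CH:1]=[O:3]`, the hydrogen member `[H]/[N:8]=[CH:5]/[NH:9][CH:1]=[O:3]`. In each, a formyl group hangs on N9, and C5 links N9 to the imine nitrogen N8.

B: And the one change sits on C5?

A: Yes, a methyl group in place of a hydrogen. C5 itself gains and loses no bond as drawn. It is the neighbour of N8 and of N9.

B: Which bonds must go?

A: The whole step for the methyl member is `[H]/[N:8]=[C:5](\C)[NH:9][CH:1]=[O:3]>>[O+:3]#[C-:1].C[C+:5]([NH2:8])[NH-:9]`. C1-H1 breaks, N9-C1 breaks, and N8-H1 forms. Carbon monoxide leaves. The atoms H1, N8, C5, N9 and C1 make the ring at the saddle point, with O3 outside it.

B: What would one expect of the methyl group?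

A: The forecaster reasoned that positive charge would build on N8 and C5 as the hydrogen arrives. It thought a methyl group on C5 would feed electron density into that carbon and make N8 more basic. The forecaster expected the methyl member to have the lower barrier, and it expected the gap to be small.

B: Conventions, please.

A: For what comes next, energies are given in electronic energy at ωB97M-V/def2-TZVP//B3LYP-D3(BJ)/def2-SVP in the gas phase, unless something else is named, and a barrier is counted from the minimum at the reactant end of the path. On the ordering, the blind forecast that the methyl member would have the lower barrier holds: the barrier in electronic energy above the minimum at the reactant end of the path at ωB97M-V/def2-TZVP//B3LYP-D3(BJ)/def2-SVP in the gas phase for the hydrogen member, 44.6 kcal/mol, is higher than that for the methyl member, 43.0 kcal/mol.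

B: And the size of the difference?

A: The blind forecast of 1.5 kcal/mol for the gap by which the methyl member would lie below the other, both barriers taken in electronic energy above the minimum at the reactant end of the path at ωB97M-V/def2-TZVP//B3LYP-D3(BJ)/def2-SVP in the gas phase, came out 0.1 kcal/mol too small, which counts as a hit. In the calculation, the barrier in electronic energy above the minimum at the reactant end of the path at ωB97M-V/def2-TZVP//B3LYP-D3(BJ)/def2-SVP in the gas phase of the methyl member lies 1.6 kcal/mol below that of the hydrogen member.

B: Now the saddle points. How are bond orders and charges defined?

A: Here the bond orders are of Wiberg's kind, in the IAO basis and the charges are IAO charges, at B3LYP-D3(BJ)/def2-SVP. Take the hydrogen transfer: at the transition state of the methyl member, C1-H1 and N8-H1 are about equally far along, and at the transition state of the hydrogen member, C1-H1 and N8-H1 are about equally far along.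

B: What about N9-C1?

A: N9-C1 has covered 32% of the way to its product bond order at the transition state of the methyl member, and N9-C1 has covered 37% of the way to its product bond order at the transition state of the hydrogen member. Within the methyl member, N8-H1 is further along than N9-C1 at the transition state of the methyl member.

B: Where on the path do the saddle points lie?

A: The transition state is central in both members.

B: Which quantities stay put between the two?

A: The two members are about the same in the share of its change in bond order that N8-H1 has made, the share of its change in bond order that C1-H1 has made, the charge on N8, the charge on H1 and the charge on N9, all at the transition state.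

B: Any charge that differs?

A: On the formyl carbon, the charge on C1 at the transition state of the methyl member, 0.11 e, is more negative than that at the transition state of the hydrogen member, 0.14 e.

B: And where does the step end?

A: At the product side, the reaction energy in electronic energy between the minima at the two ends of the path at ωB97M-V/def2-TZVP//B3LYP-D3(BJ)/def2-SVP in the gas phase for the hydrogen member, 6.9 kcal/mol, and that for the methyl member, 7.8 kcal/mol, are about the same.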